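`COC[C:1](=[O:5])[C:8]1=[C:6]([CH3:3])CCC1`

A ketone carbonyl and a methyl group sit on C8 and C6, the two ends of the double bond in a five-membered carbocycle: `COC[C:1](=[O:5])[C:8]1=[C:6]([CH3:3])CCC1>>COC/[C:1]([OH:5])=[C:8]1\CCC[C:6]1=[CH2:3]`. The step drawn here, read from left to right, is a [1,5] sigmatropic shift of hydrogen from a methyl group, cis to the carbonyl group, to the oxygen of an enone or enal, giving a dienol. C8 carries the carbonyl carbon C1, which also holds a methoxymethyl group and is double-bonded to O5. C6 carries the methyl carbon C3, and one of the three hydrogens on C3 is H3. The other three ring atoms are methylene groups, joined in a chain from C6 back to C8. Across the step, the C3-H3 bond breaks and the H3-O5 bond forms. Along the chain between them, C3-C6 rises to a double bond, C6-C8 drops to a single bond, C8-C1 rises to a double bond, and C1-O5 drops to a single bond. The ring of the product carries two exocyclic double bonds on neighbouring carbons, and O5 bears the former H3 as a hydroxyl group on C1, beside the methoxymethyl group. Counted from the reactant at its lowest located minimum: electronic energies, gas phase, geometries from B3LYP-D3(BJ)/def2-SVP throughout. Between M06-2X/def2-TZVP and ωB97M-V/def2-TZVP this step's barrier moves by +0.9 kcal/mol: from 31.1 kcal/mol to 32.0 kcal/mol. In its class 225 steps are computed alike, median move +0.5 kcal/mol; between +0.2 kcal/mol and +0.8 kcal/mol fall eight of ten moves: this step lies over the upper end of that span. The barrier at ωB97M-V/def2-TZVP of a next step computed alike is estimated by its barrier at M06-2X/def2-TZVP with the class's median added, give or take 0.3 kcal/mol: it held in eight of ten or more of these steps. By themselves this step's two barriers differ by 0.9 kcal/mol; the sum comes to 31.6 kcal/mol with the median, 0.4 kcal/mol away: outside the allowance. This step belongs to the 225 steps counted.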